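The discussion begins at the reactant end of the path, before any bond has started to change, with the reaction as drawn: `C/[N+:5]([CH2-:3])=[CH:2]\C#N.C/[CH:9]=[CH:1]/C=O>>C[N:5]1[CH2:3][C@@H:9](C)[C@H:1](C=O)[C@@H:2]1C#N`. As drawn, from left to right, this step is a 1,3-dipolar cycloaddition of an azomethine ylide to an alkene.

One partner, `C/[N+:5]([CH2-:3])=[CH:2]\C#N`, is the ylide. Its reacting unit runs through three atoms: C3, N5 and C2. C3 is a methylene end, with two hydrogens and a formal negative charge. N5 bears a formal positive charge and a methyl group; it is joined to C3 by a single bond as drawn and to C2 by a double bond. C2 carries one hydrogen and a cyano group, so the two ends of the unit differ: one holds hydrogens alone, the other a cyano group.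

The other partner, `C/[CH:9]=[CH:1]/C=O`, is the alkene. C9 and C1 are joined by a double bond, with the methyl group and the aldehyde group trans across it as drawn. C9 carries the methyl group and one hydrogen. C1 carries the aldehyde group and one hydrogen, and the carbonyl carbon is attached directly to C1.

Two bonds form between the partners, and each joins one end of the ylide to one end of the alkene. C2-C1 forms between the carbon with the cyano group and the carbon with the aldehyde group. C3-C9 forms between the methylene end and the carbon with the methyl group. C1-C9 and C2-N5 each drop to a single bond. No bond breaks in the reaction as drawn.

The product, `C[N:5]1[CH2:3][C@@H:9](C)[C@H:1](C=O)[C@@H:2]1C#N`, is a five-membered ring of one nitrogen and four carbons, a pyrrolidine. Going round it from N5, the ring passes through C3, C9, C1 and C2 and returns to N5. The formal charges of the ylide are absent from the product, and N5 keeps its methyl group. The reacting carbons bear, in turn, two hydrogens at C3, a methyl group at C9, an aldehyde group at C1 and a cyano group at C2, so the two carbonyl and cyano substituents stand on adjacent ring atoms. As drawn, the product has three stereocentres, at C2, C1 and C9. The transition state of this path has the shape endo, with the aldehyde's carbonyl group s-cis to the C1-C9 double bond.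

Counted from the complex of the two partners, the energies are electronic, at B3LYP-D3(BJ)/def2-SVP in the gas phase; how far a bond has come is measured by the share made of its change in Wiberg bond order from end to end of the path. This step's barrier is 2.7 kcal/mol and its reaction energy -37.4 kcal/mol. At the saddle point C2-C1 measures 2.70 Å (bond order 0.14) and C3-C9 measures 2.26 Å (bond order 0.32). The 258 steps of its class, computed alike, have a median of 27% for how far the two forming bonds have come at the saddle point, and eight of ten lie between 20% and 30%; here it is 21% on the mean: this step lies at the lower edge of that span, within a point of its end. These steps split at their median reaction energy, -43.0 kcal/mol: the more downhill half has its saddle points at a median of 26%, the other half at 27%: within a point of each other: in this class the two halves do not part; this step is of the less downhill half. Beside two other classes computed alike, from the most downhill on, each with its median reaction energy and the median of how far the bonds have come at its saddle points: this step's class, 258 steps: -43.0 kcal/mol, 27%; a [3,3]-sigmatropic rearrangement of an allylic cyanate or thiocyanate to an isocyanate or isothiocyanate, 162 steps: -29.8 kcal/mol, 38%; an electrocyclic ring opening of a cyclobutene, 210 steps: -9.5 kcal/mol, 45%. A next step of this step's class has 7 points to allow for around the class's median: eight of ten or more of its steps keep within that. For steps of this kind the more reliable ωB97M-V/def2-TZVP puts the reaction energy about 9 kcal/mol lower than B3LYP-D3(BJ)/def2-SVP does, which would make it about -46 kcal/mol for this step. At ωB97M-V/def2-TZVP the median reaction energy for this step's class would be about -52 kcal/mol in place of -43.0 kcal/mol.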